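`C[C:3](C)=[S+:8][O-:7].FC(F)(F)C[C:4]#[CH:2]`

The ring to watch has five atoms, C3, S8, O7, C2 and C4, and the reaction as drawn is `C[C:3](C)=[S+:8][O-:7].FC(F)(F)C[C:4]#[CH:2]>>C[C:3]1(C)[S:8][O:7][CH:2]=[C:4]1CC(F)(F)F`. As drawn, from left to right, this step is a 1,3-dipolar cycloaddition of a sulfine (a thiocarbonyl oxide) to an alkyne. Partner A is `C[C:3](C)=[S+:8][O-:7]`, which bears C3, O7 and S8, and partner B is `[CH:2]#[C:4]CC(F)(F)F`, which bears C2 and C4.

Start with what the drawing tells a bench chemist. Two bonds form, C3-C4 and O7-C2. On partner A, C3 carries two methyl groups and is drawn with a double bond to S8, with a positive charge on S8 and a negative charge on O7. On partner B, C2 is the alkyne end that carries a hydrogen. C4 is the inner alkyne carbon, and it carries a methylene group with a trifluoromethyl group on it. In the product, C3-S8 drops to a single bond, and C4-C2 is drawn as a double bond.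

How close have the two partners come at the top of the path? The optimised transition state, with a single imaginary frequency of 448i cm-1, has lengths of 2.33 Å for C3-C4 and 2.04 Å for O7-C2 at the transition state. In the finished ring the calculation has C3-C4 at 1.53 Å at the product end of the path and O7-C2 at 1.35 Å.

By bond order is meant the Wiberg bond order in the IAO basis, by charge the IAO charge, at B3LYP-D3(BJ)/def2-SVP. How far has each new bond come? The structure has a bond order of 0.30 for C3-C4 at the transition state and a bond order of 0.35 for O7-C2. Has one of them come further than the other? O7-C2 and C3-C4 are about equally far along at the transition state, and the two forming bonds have made 30% of their change in bond order on average at the transition state. And what remains of the bonds the partners bring along? The same structure has a bond order of 1.32 for C3-S8, a bond order of 2.47 for C4-C2 and a bond order of 1.13 for S8-O7.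

Where does that place the top of the path between the two ends? The saddle point is early, and the path runs in one stage. Which way do the electrons go between the partners? The gap from the HOMO of partner B to the LUMO of partner A at B3LYP-D3(BJ)/def2-SVP, 6.1 eV, is smaller than the gap from the HOMO of partner A to the LUMO of partner B at B3LYP-D3(BJ)/def2-SVP, 6.9 eV.

Now the energy. The setting, unless another is named: electronic energy with zero-point energy, ωB97M-V/def2-TZVP//B3LYP-D3(BJ)/def2-SVP, the gas phase, with a barrier measured from the separated molecules. How high is the climb? The calculation gives a barrier of 25.7 kcal/mol at ωB97M-V/def2-TZVP//B3LYP-D3(BJ)/def2-SVP in the gas phase, in electronic energy with zero-point energy, above the separated molecules. Where does the step end? The finished ring comes out with a reaction energy of -43.1 kcal/mol at ωB97M-V/def2-TZVP//B3LYP-D3(BJ)/def2-SVP in the gas phase, in electronic energy with zero-point energy, between the separate, relaxed molecules of the two sides.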